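`CC(C)/[CH:3]=[S+:1]/[O-:8].Clc1cccc([CH:4]=[CH2:9])c1`

Take the ring of five atoms in which the bonds change, C3, S1, O8, C9 and C4, and read it off the reaction as drawn: `CC(C)/[CH:3]=[S+:1]/[O-:8].Clc1cccc([CH:4]=[CH2:9])c1>>CC(C)[C@@H:3]1[S:1][O:8][CH2:9][C@H:4]1c1cccc(Cl)c1`. As drawn, from left to right, this step is a 1,3-dipolar cycloaddition of a sulfine (a thiocarbonyl oxide) to an alkene. Now look at what the drawing asks of these atoms. Two bonds form. C3-C4 joins the carbon bearing the isopropyl group to the alkene carbon bearing the chlorophenyl ring. O8-C9 closes the ring at the methylene end. C3-S1, drawn double on the left, drops to a single bond, and C4-C9 drops to a single bond as well. The formal charges on S1 and O8 are gone in the product. The saddle point on this path is exo.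

How high is that pass? And when somebody says "the barrier", which number do they mean? Let us fix our terms: energies are given in electronic energy at ωB97M-V/def2-TZVP//B3LYP-D3(BJ)/def2-SVP in the gas phase, unless something else is named, and a barrier is counted from the separated molecules. What is the bare climb, then? The calculation gives a barrier in electronic energy above the separated molecules at ωB97M-V/def2-TZVP//B3LYP-D3(BJ)/def2-SVP in the gas phase that comes to 18.7 kcal/mol.

Now go through the kinds of energy one at a time, with your eye on the same saddle point. What does zero-point energy do? With it in place you read a barrier in electronic energy with zero-point energy above the separated molecules at ωB97M-V/def2-TZVP//B3LYP-D3(BJ)/def2-SVP in the gas phase that comes to 20.2 kcal/mol. Going from electronic energy to electronic energy with zero-point energy at B3LYP-D3(BJ)/def2-SVP in the gas phase raises the barrier, counted from the separated molecules, by 1.5 kcal/mol.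

The enthalpy of activation is the difference in enthalpy between the transition state and the separated molecules, the heat term taken at constant pressure. Here you have a barrier in enthalpy above the separated molecules at ωB97M-V/def2-TZVP//B3LYP-D3(BJ)/def2-SVP in the gas phase that comes to 19.6 kcal/mol. Going from electronic energy to enthalpy at B3LYP-D3(BJ)/def2-SVP in the gas phase moves the barrier, counted from the separated molecules, by 0.9 kcal/mol, which counts as about the same.

What about free energy? Here the calculation places a barrier in free energy (harmonic, 1 atm) above the separated molecules at ωB97M-V/def2-TZVP//B3LYP-D3(BJ)/def2-SVP in the gas phase that comes to 33.6 kcal/mol. Going from electronic energy to free energy (harmonic, 1 atm) at B3LYP-D3(BJ)/def2-SVP in the gas phase raises the barrier, counted from the separated molecules, by 14.9 kcal/mol. And if you treat the low modes another way? The answer is a barrier in free energy (low modes after Grimme, 1 atm) above the separated molecules at ωB97M-V/def2-TZVP//B3LYP-D3(BJ)/def2-SVP in the gas phase that comes to 34.7 kcal/mol.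

One choice remains on our list, the standard state. What happens when you change it? With harmonic modes you arrive at a barrier in free energy (harmonic, 1 M) above the separated molecules at ωB97M-V/def2-TZVP//B3LYP-D3(BJ)/def2-SVP in the gas phase that comes to 31.7 kcal/mol. With the low modes after Grimme, the figure is a barrier in free energy (low modes after Grimme, 1 M) above the separated molecules at ωB97M-V/def2-TZVP//B3LYP-D3(BJ)/def2-SVP in the gas phase that comes to 32.8 kcal/mol.

Where does the step lead once the ring has closed? The step brings a -26.9 kcal/mol reaction energy in electronic energy between the minima at the two ends of the path at ωB97M-V/def2-TZVP//B3LYP-D3(BJ)/def2-SVP in the gas phase. The path shows a -30.8 kcal/mol reaction energy in electronic energy between the minima at the two ends of the path at B3LYP-D3(BJ)/def2-SVP in the gas phase.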